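`C/[C:4]([CH3:9])=[C:2](\C1CCC1)[CH:3]=[O:8]`

The alkene carbon C4 carries two methyl groups, and its partner C2 carries a cyclobutyl group and the aldehyde carbon C3: `C/[C:4]([CH3:9])=[C:2](\C1CCC1)[CH:3]=[O:8]>>C[C:4](=[CH2:9])/[C:2](C1CCC1)=[CH:3]\[OH:8]`. As drawn, from left to right, this step is a [1,5] sigmatropic shift of hydrogen from a methyl group, cis to the carbonyl group, to the oxygen of an enone or enal, giving a dienol. The reactant is an enal: the C3-O8 double bond of its aldehyde group is joined through the C2-C3 single bond to the C4-C2 double bond. Of the two methyl groups on C4, the one drawn cis to C3 across that double bond has C9 as its carbon, and H9 is one of its three hydrogens. On the product side, the former H9 is bonded to O8: the H9-O8 bond is new, and the H9-C9 bond is gone. C9-C4 rises to a double bond, C4-C2 drops to a single bond, C2-C3 rises to a double bond, and C3-O8 drops to a single bond. The product is a dienol and an isomer of the reactant. C9, with two hydrogens left, is a methylene end, and O8 is the oxygen of a hydroxyl group on C3. Across the C2-C3 double bond, the drawing places O8 cis to C4 and trans to the cyclobutyl group. The two reaction energies told here are taken between the reactant and the product, each at its lowest located minimum, as the product side's energy less the reactant side's; throughout this class one molecule becomes another; geometries, harmonic frequencies and energies are all computed at B3LYP-D3(BJ)/def2-SVP in the gas phase; 298.15 K, every species an ideal gas at 1 atm. This step has an electronic reaction energy of 8.6 kcal/mol; in free energy it stands at 10.0 kcal/mol: a correction of +1.4 kcal/mol. +0.8 kcal/mol is the entropy term by itself: with the count of molecules unchanged, translation carries over and rotation nearly so; beside the entropy term stands +0.6 kcal/mol of zero-point energy and thermal enthalpy. Class aside, over 14,077 computed steps in which one molecule becomes another, none larger than 26 non-hydrogen atoms, around a median of 0.0 kcal/mol, four in five of the corrections lie from -1.7 kcal/mol to +2.8 kcal/mol; for a step whose class is not counted, that gives: the electronic reaction energy as it stands, margin 2.8 kcal/mol. Among 153 counted steps of this class the median correction is +1.3 kcal/mol; +0.9 kcal/mol to +1.9 kcal/mol holds four in five; this step's own correction lies inside that range. On a further step of the class the estimate of the reaction energy in free energy is its electronic reaction energy plus 1.3 kcal/mol, give or take 0.6 kcal/mol, as far as that range reaches from the median; neither margin says how accurate a reaction energy is at this level: each measures the spread of the correction. Here the rule by the count of molecules leaves 8.6 kcal/mol as it stands, and the calculation gives 10.0 kcal/mol: a gap of 1.4 kcal/mol, inside that rule's margin of 2.8 kcal/mol. Worked with the class's median, 8.6 kcal/mol plus 1.3 kcal/mol comes to 9.9 kcal/mol, 0.1 kcal/mol from the computed 10.0 kcal/mol, inside the class's margin of 0.6 kcal/mol; the nearer estimate is the class's.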